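Start from the drawing: `C[O:9][C:7](=O)[NH:4][CH2:6]C>>C[O:9][CH2:6]C.O=[C:7]=[NH:4]`. The reactant is a carbamate, `C[CH2:6][NH:4][C:7](=O)[O:9]C`. C7 is its carbonyl carbon, and it carries three neighbours: the carbonyl oxygen, O9 and N4. O9 is the ester oxygen, and its other substituent is a methyl group. N4 bears one hydrogen and the ethyl group. C6 is the methylene end of that ethyl group, so C6 holds two hydrogens and a methyl group as well as its bond to N4. This step takes one molecule to two. What is called its class here: steps of two public data sets, computed anew, whose bonds form, break and change in order between the same elements and in the same pattern as this one's.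

Four bonds change, and all of them lie among C6, N4, C7 and O9. C6-N4 breaks, which takes the ethyl group off nitrogen. C7-O9 breaks, which takes the methoxy group off the carbonyl carbon. C6-O9 forms, joining that methoxy oxygen to the methylene carbon. N4-C7 rises to a double bond. The carbonyl oxygen stays on C7, the hydrogen stays on N4, and the two methyl groups keep their places on O9 and C6. No hydrogen changes partner anywhere in this step. At the saddle point the reacting atoms form a ring of four atoms. What is new in the products: C6 bears O9 in place of N4, which gives the ether `CCOC`, and C7 now carries two double bonds, one to its oxygen and one to N4, in isocyanic acid, `N=C=O`.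

Gas phase, electronic energies, barriers from the minimum at the reactant end of the path; the geometries come from B3LYP-D3(BJ)/def2-SVP. Between M06-2X/def2-TZVP and ωB97M-V/def2-TZVP this step's barrier moves by -3.3 kcal/mol: from 93.9 kcal/mol to 90.6 kcal/mol. For that change the class's median is -3.2 kcal/mol over 143 steps computed alike; eight of ten lie between -3.8 kcal/mol and -2.0 kcal/mol; this step lies inside that span. Add the class's median to a barrier at M06-2X/def2-TZVP: in eight of ten or more of these steps the sum lay within 1.2 kcal/mol of the barrier at ωB97M-V/def2-TZVP; on a next step of the class allow for as much. For this step the sum is 90.7 kcal/mol and the barrier at ωB97M-V/def2-TZVP 90.6 kcal/mol: 0.1 kcal/mol apart, within the allowance; taken as it is, the barrier at M06-2X/def2-TZVP misses that at ωB97M-V/def2-TZVP by 3.3 kcal/mol; this step is itself among the 143 steps counted.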